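Student: Which atoms make up the ring in which the bonds change in `[N-:7]=[N+:9]=[O:1].COC(C[C:2]#[CH:3])OC>>COC(C[c:2]1[n:7][n:9][o:1][cH:3]1)OC`, and how far is the barrier of this step corrected?

Tutor: The ring in which the bonds change is the ring of the reacting atoms at the saddle point, and it holds five atoms: O1, N9, N7, C2 and C3. The step drawn here, read from left to right, is a 1,3-dipolar cycloaddition of nitrous oxide to an alkyne. Nitrous oxide, `[N-:7]=[N+:9]=[O:1]`, is a chain of three atoms. N7 carries the formal negative charge and is drawn double to N9, N9 carries the formal positive charge and is drawn double to O1, and O1 stands at the other end. The alkyne `[CH:3]#[C:2]CC(OC)OC` has its triple bond between C2 and C3. C3 is the terminal carbon and bears one hydrogen. C2 bears a methylene group, and that methylene leads to a carbon with one hydrogen and two methoxy groups. Two bonds form: O1-C3 joins the oxygen end to the terminal alkyne carbon, and N7-C2 joins the nitrogen end to the substituted alkyne carbon. C3-C2 is drawn as a triple bond, O1-N9 and N9-N7 as double bonds. The product `COC(C[c:2]1[cH:3][o:1][n:9][n:7]1)OC` holds a new five-membered ring with these three bonds in it. C3 now bears O1 and its hydrogen, and C2 bears N7 and the side chain.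

Harmonic frequencies, geometries and energies all come from B3LYP-D3(BJ)/def2-SVP, gas phase; both barriers are heights above the separated molecules; throughout this class two molecules meet at the saddle point. At absolute zero the vibrations still hold energy, the zero-point energy; its change up to the saddle point corrects the electronic barrier. For this step the calculation gives 23.2 kcal/mol in electronic energy and 23.8 kcal/mol with zero-point energy: its correction is +0.6 kcal/mol. Among 119 steps of this class the correction runs from +0.5 kcal/mol to +0.7 kcal/mol in four cases of five, with +0.6 kcal/mol as its median; the step told here lies inside that range. Expect a further step's barrier with zero-point energy to be its electronic barrier plus 0.6 kcal/mol, with a margin of 0.1 kcal/mol, as in at least four of five counted steps of the class. Applied here the rule yields 23.8 kcal/mol, the calculation 23.8 kcal/mol; that leaves 0.0 kcal/mol, which is inside the margin.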